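`CC(C)(c1ccccc1F)[C:6]#[CH:9].C[S:5][OH:3]`

C9-H3, C6-S5 and O3-H3 are the bonds at issue in `CC(C)(c1ccccc1F)[C:6]#[CH:9].C[S:5][OH:3]>>CC(C)(c1ccccc1F)[C:6](=[CH2:9])[S@@:5](C)=[O:3]`. As drawn, from left to right, this step is a syn addition of a sulfenic acid to an alkyne over five centres, giving the vinyl sulfoxide.

The partner on the carbon side, `[CH:9]#[C:6]C(C)(C)c1ccccc1F`, is a terminal alkyne. C9 is its end carbon and bears one hydrogen of its own, and C6 is its inner carbon. The substituent at C6 is a fully substituted carbon with two methyl groups and an ortho-fluorophenyl ring, the fluorine standing on the ring carbon next to the point of attachment. The other partner, `C[S:5][OH:3]`, is methanesulfenic acid: its sulfur, S5, carries a methyl group, and its oxygen, O3, carries the hydrogen H3. The two molecules appear on the right as the single species `[CH2:9]=[C:6]([S@@:5](C)=[O:3])C(C)(C)c1ccccc1F`. In it, C9-H3 is a new bond, and C9 has become a methylene end with two hydrogens, one of them H3 from the acid. C6-S5 is the other new bond, and it places the sulfur on the inner carbon, the one that bears the fully substituted group. O3-H3 is lost, and O3 ends with no hydrogen, drawn as the oxygen of the sulfoxide group. C9-C6, drawn triple in the alkyne, and S5-O3, drawn single in the acid, are both drawn double on the right. S5 is drawn there as a stereocentre with one definite configuration, its substituents being the methyl group, O3 and C6.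

Throughout this class two molecules become one; geometries, harmonic frequencies and energies are all computed at B3LYP-D3(BJ)/def2-SVP in the gas phase; both reaction energies are differences between the separate, relaxed molecules of the two sides, product side less reactant side; 298.15 K, every species an ideal gas at 1 atm. This step's reaction energy is -26.6 kcal/mol in electronic energy and -10.2 kcal/mol in free energy: a correction of +16.4 kcal/mol. Two molecules end as one, so free motion has turned into vibration: the entropy term alone comes to +14.2 kcal/mol; the rest of the correction, +2.2 kcal/mol, is zero-point energy and thermal enthalpy. Taking every class together, over 22,021 computed steps in which two molecules become one, none larger than 28 non-hydrogen atoms, around a median of +18.1 kcal/mol, four in five of the corrections lie from +16.1 kcal/mol to +19.7 kcal/mol; without a class to go by, the estimate is the electronic reaction energy plus 18.1 kcal/mol, give or take 2.0 kcal/mol. That margin comes from the classes counted, most of them cycloadditions, and does not hold for every class: many steps that join two molecules add only about 15 kcal/mol. Among 289 counted steps of this class the median correction is +15.2 kcal/mol; +14.0 kcal/mol to +16.5 kcal/mol holds four in five; this step's own correction lies inside that range. Knowing the class sharpens the estimate: add 15.2 kcal/mol to the electronic reaction energy of a further step to reach the one in free energy, margin 1.3 kcal/mol, as far as that range reaches from the median; a margin here is on the correction alone, not on the reaction energy's own accuracy. Here the rule by the count of molecules yields -8.5 kcal/mol and the calculation -10.2 kcal/mol: a gap of 1.7 kcal/mol, inside that rule's margin of 2.0 kcal/mol. By the class's median, -26.6 kcal/mol plus 15.2 kcal/mol, the estimate for this step is -11.4 kcal/mol: a gap of 1.2 kcal/mol to the computed -10.2 kcal/mol, inside the class's margin of 1.3 kcal/mol; on this step the class's rule is the closer of the two.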